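`FC(F)[C:9]#[N+:6][S-:5].C[C:1](C)=[CH:2]C=O>>C[C:1]1(C)[C:9](C(F)F)=[N:6][S:5][C@H:2]1C=O`

`[CH:9]#[N+:6][S-:5].C[C:1](C)=[CH:2]C=O>>C[C:1]1(C)[CH:9]=[N:6][S:5][C@@H:2]1C=O`

The two reactions drawn here belong to one class: read from left to right, each is a 1,3-dipolar cycloaddition of a nitrile sulfide to an alkene.

Both reactions share one alkene partner: an aldehyde in which C2, bearing the aldehyde group and one hydrogen atom, is double-bonded to C1, which carries two methyl groups. The other partner in each reaction is a nitrile sulfide, a three-atom chain of C9, N6 and S5, drawn with a triple bond C9-N6, a formal positive charge on N6 and a formal negative charge on S5. Two new bonds arise in each reaction: C9-C1 forms, and S5-C2 forms. C1-C2 drops to a single bond. C9-N6, drawn triple in the nitrile sulfide, is drawn double in the product. No bond breaks as drawn. The one group that is changed sits on C9, an atom that gains a bond: the difluoromethyl member carries a difluoromethyl group there, the hydrogen member a hydrogen atom. Each product is an uncharged five-membered ring. Its atoms run C1, C9, N6, S5, C2, with the two methyl groups on C1, the aldehyde group on C2 and the varied group still on C9.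

No structure is optimised anew for either level: the geometries are those of B3LYP-D3(BJ)/def2-SVP; every barrier below is an electronic energy in the gas phase; a barrier means, for both members, the height above the separated molecules; gaps of 1.0 kcal/mol or less are left uncalled.

The difluoromethyl member comes to a barrier of 2.2 kcal/mol at B3LYP-D3(BJ)/def2-SVP, the hydrogen member to one of 4.2 kcal/mol; the difluoromethyl member's is the lower by 2.0 kcal/mol.

For the difluoromethyl member the barrier at ωB97M-V/def2-TZVP is 7.7 kcal/mol, for the hydrogen member it is 9.2 kcal/mol, a gap of 1.5 kcal/mol with the difluoromethyl member as the lower.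

The change from B3LYP-D3(BJ)/def2-SVP to ωB97M-V/def2-TZVP moves the difluoromethyl member's barrier by +5.5 kcal/mol and the hydrogen member's by +5.0 kcal/mol; taken as the hydrogen member's barrier less the difluoromethyl member's, the gap is +2.0 kcal/mol at B3LYP-D3(BJ)/def2-SVP and +1.5 kcal/mol at ωB97M-V/def2-TZVP, a move of 0.5 kcal/mol.

For the 522 pairs counted in this class, which 364 reactions make up, 5.1 kcal/mol is the median size of a barrier's move and 0.4 kcal/mol that of a gap's; eight of ten gaps move by 0.8 kcal/mol or less; 284 of the pairs have a gap that is called at B3LYP-D3(BJ)/def2-SVP: at ωB97M-V/def2-TZVP the order is kept in 243 of these, turned round in none and too close to call in 41; this pair is among those counted.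

For a further pair of this class, the gap at B3LYP-D3(BJ)/def2-SVP stands for the gap at ωB97M-V/def2-TZVP, give or take 0.8 kcal/mol in eight cases of ten; against a gap's 0.4 kcal/mol, a barrier's own median move is 5.1 kcal/mol: twice as much or more; what is counted is what the change of level does to a pair's gap, not the error of either level.

For this pair the gap's move is 0.5 kcal/mol: within the 0.8 kcal/mol that covers eight cases of ten; the order of the two holds, with the difluoromethyl member the lower at B3LYP-D3(BJ)/def2-SVP as at ωB97M-V/def2-TZVP.

How often such an estimate holds was counted on some computed cases of the class; for further cases it may hold less often.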